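The isopropyl member is `CC(C)[C-:6]([N+:2]#[C:5]C)[C:7](C)=[O:4]>>CC(C)[c:6]1[n:2][c:5](C)[o:4][c:7]1C`, and the methyl member is `C[C:5]#[N+:2][C-:6](C)[C:7](C)=[O:4]>>C[c:5]1[n:2][c:6](C)[c:7](C)[o:4]1`. As drawn, from left to right, either reaction is a ring closure of a C-acyl nitrile ylide to an oxazole.

The single change between the two structures is the group on C6: an isopropyl group in the isopropyl member, a methyl group in the methyl member. Each reactant is an open chain. C5 bears a methyl group and is triple-bonded to N2, N2 is bonded to C6, and C6 is bonded to C7 of an acetyl group, with O4 as the carbonyl oxygen. N2 carries a formal positive charge and C6 a formal negative charge. In both reactions O4 bonds to C5, closing a five-membered ring of O4, C5, N2, C6 and C7. C5-O4 is the one new bond, and no bond breaks. Written with localised bonds, the ring shows C7-O4 as a single bond, C6-C7 as a double bond and C5-N2 as a double bond in place of the triple bond. C6 is neither end of the new bond: it is bonded to C7, which carries O4, and to N2, which carries C5. The varied group therefore sits on a ring atom next to the atoms that carry the two ends of C5-O4. The products bear no formal charges. The isopropyl member gives an oxazole with a methyl group on C5, the isopropyl group on C6 and a methyl group on C7; the methyl member gives the oxazole with methyl groups on all three of these carbons.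

Gaps of 1.0 kcal/mol or less are left uncalled; the barriers are given at B3LYP-D3(BJ)/def2-SVP, in the gas phase, all of them; the two barriers have the same kind of zero: the reactant at its lowest located minimum; the geometries come from B3LYP-D3(BJ)/def2-SVP for both kinds of energy, the harmonic frequencies from the same level; the free energies are for 298.15 K, each molecule taken as an ideal gas at 1 atm. In electronic energy the barrier is 4.5 kcal/mol for the isopropyl member and 2.1 kcal/mol for the methyl member; the methyl member's is the lower by 2.4 kcal/mol. The barriers in free energy are 5.2 kcal/mol for the isopropyl member and 2.7 kcal/mol for the methyl member: the methyl member has the lower barrier, by 2.5 kcal/mol. From electronic energy to free energy the isopropyl member's barrier moves by +0.7 kcal/mol and the methyl member's by +0.6 kcal/mol; the methyl member's barrier less the isopropyl member's makes a gap of -2.4 kcal/mol before the change and of -2.5 kcal/mol after, a move of 0.1 kcal/mol. With 39 pairs of 40 reactions of this class counted, by size, the median move is 0.8 kcal/mol for a barrier and 0.4 kcal/mol for a gap, and eight gaps of ten move by 0.9 kcal/mol or less; among the 22 pairs with a called gap in electronic energy the order is the same in free energy for 16, the other way round for none and too close to call for 6; this pair is among those counted. Where a further pair of the class comes in, the gap in free energy is usually found within 0.9 kcal/mol of the gap in electronic energy; a barrier by itself moves by 0.8 kcal/mol in the median, at least twice as far as a gap (0.4 kcal/mol); none of these numbers says how accurate the harmonic treatment is. This pair's gap moves by 0.1 kcal/mol, within the allowance of 0.9 kcal/mol; the pair's order holds: the methyl member has the lower barrier in electronic energy and in free energy.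

How often such an estimate holds was counted on some computed cases of the class; for further cases it may hold less often.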